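Student: In `C[NH:9][C@H:3](C#N)CO`, how high is the climb when H3 moves from C3 to the neighbouring N9, and what does the transition state look like?

Tutor: Let me begin with what a forecaster thought on seeing only the structures. The forecaster reasoned that a hydrogen crossing between two directly bonded atoms would have to bridge them at a very acute angle. You can read the frame of that off the drawing yourself. The labelled reaction is `C[NH:9][C@H:3](C#N)CO>>C[NH2+:9][C-:3](C#N)CO`. C3 carries the cyano group, the hydroxymethyl group, H3 and N9, and N9 carries a methyl group and a hydrogen of its own. The C3-H3 bond breaks and the N9-H3 bond forms. C3, H3 and N9 are the only reacting atoms, so they make a ring of three atoms at the transition state. In the product, `C[NH2+:9][C-:3](C#N)CO`, N9 is drawn with a positive formal charge and C3 with a negative one.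

From there the forecaster went on to the energy. It reasoned that the cyano group would take up part of the negative charge left on C3. The forecaster held that separating charge with no surrounding medium would still be costly, and that the product would therefore lie high above the reactant. It expected the barrier to lie above that again, because the hydrogen should have to pull away from C3 a long way before the lone pair on N9 could engage it.

The geometry followed from the same line of thought. The forecaster argued that a step so costly in energy should have a transition state that looks like its product. It expected the bond to carbon to be well stretched, and it expected the bond to nitrogen to be already fairly short. The bridging hydrogen was pictured as closer to N9 than to C3, and the forecaster concluded that the transition state would be late.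

Now to what the calculation gives, geometry before energy. As for the course of the transfer, the path runs in one stage. For a frame of reference, the calculation puts C3-H3 at 1.11 Å at the reactant end of the path, and it puts N9-H3 at 1.02 Å at the product end of the path. Between these two ends, the saddle point shows N9-H3 at 1.19 Å and C3-H3 at 1.37 Å at the transition state.

You may also ask how far each bond has changed there, and for that a convention is needed: bond orders are Wiberg bond orders in the IAO basis and charges are IAO charges, at B3LYP-D3(BJ)/def2-SVP. The calculation gives an N9-H3 bond order of 0.48 at the transition state and a C3-H3 bond order of 0.36. Averaged over the pair, the two forming and breaking bonds have made 57% of their change in bond order on average. The charges tell where the electrons sit along the way. The calculation starts with -0.04 e on C3 at the reactant end of the path and 0.15 e on H3. At the saddle point it finds -0.25 e on C3 at the transition state and 0.32 e on H3.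

Then the energies, and again a convention comes in front: the level is ωB97M-V/def2-TZVP//B3LYP-D3(BJ)/def2-SVP in the gas phase and the energies are given in electronic energy, unless something else is named; a barrier is counted from the minimum at the reactant end of the path. For the climb you asked about, the calculation gives a 64.1 kcal/mol barrier in electronic energy above the minimum at the reactant end of the path at ωB97M-V/def2-TZVP//B3LYP-D3(BJ)/def2-SVP in the gas phase. For the step as a whole it gives a reaction energy of 35.8 kcal/mol in electronic energy between the minima at the two ends of the path at ωB97M-V/def2-TZVP//B3LYP-D3(BJ)/def2-SVP in the gas phase.

That leaves the guesses, taken one at a time. On the forming bond, the blind forecast of 1.30 Å for N9-H3 at the transition state came out 0.11 Å too long, which counts as a hit. On the breaking bond, the forecast of 1.48 Å for C3-H3 came out 0.11 Å too long, which counts as a hit. On the energy, the blind forecast of 58.0 kcal/mol for the barrier in electronic energy above the minimum at the reactant end of the path at ωB97M-V/def2-TZVP//B3LYP-D3(BJ)/def2-SVP in the gas phase came out 6.1 kcal/mol too low. On the place of the saddle point along the path, the blind forecast that the transition state would be late does not hold: the transition state is central.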